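Two bonds have to be made in `COC(=O)[C:3](C#N)=[N+:8]=[N-:5].CC(=O)[C:9]#[CH:1]>>COC(=O)[C@:3]1(C#N)[N:8]=[N:5][C:9](C(C)=O)=[CH:1]1`: C3-C1 forms and N5-C9 forms. None of the bonds present in the two partners breaks outright, and what remains is a matter of bond order. C3-N8 drops to a single bond, and C1-C9 drops from a triple to a double bond. N8-N5 is drawn as a double bond on both sides of the arrow.

The diazo compound `COC(=O)[C:3](C#N)=[N+:8]=[N-:5]` carries a methyl ester group and a cyano group on C3, and C3 is joined to a chain of two nitrogens, with N8 in the middle and N5 at the end. As drawn, N8 bears the formal positive charge and N5 the formal negative charge. The alkyne `[CH:1]#[C:9]C(C)=O` has two different ends: C1 bears a hydrogen, and C9 bears an acetyl group. The product pairs the ends in one way: C3 is joined to the hydrogen-bearing C1, and the terminal N5 to the acetyl-bearing C9.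

The product `COC(=O)[C@@:3]1(C#N)[CH:1]=[C:9](C(C)=O)[N:5]=[N:8]1` contains a five-membered ring that runs C3, N8, N5, C9, C1 and back to C3. Its ring holds a nitrogen-nitrogen double bond between N8 and N5 and a carbon-carbon double bond between C9 and C1. C3 now carries four substituents, the ester, the cyano group, N8 and C1, and is a stereocentre. The formal charges of the diazo unit are gone, C1 keeps its hydrogen, and every atom of both partners stays in the one molecule. Both new bonds belong to the same step, and at its saddle point the reacting atoms form a ring of five atoms.

No structure was relaxed in a solvent: each number there rests on single points at the gas-phase geometries and is set against the gas phase; energies are electronic, at B3LYP-D3(BJ)/def2-SVP, the barrier counted from the complex of the two partners; 0.5 kcal/mol or less counts as about the same. The calculation finds a barrier of 22.1 kcal/mol in the gas phase for this step. Acetonitrile raises the barrier by 0.5 kcal/mol in the conductor-like model and raises it by 0.2 kcal/mol in SMD: both count as about the same as in the gas phase. Toluene raises the barrier by 0.2 kcal/mol in the conductor-like model and lowers it by 0.1 kcal/mol in SMD: both count as about the same as in the gas phase. Acetonitrile and toluene leave the barrier about where the other does, 0.3 kcal/mol apart, both in the conductor-like model. Charges are IAO charges. As drawn, the labelled atoms are C3, N8 and N5 of the diazo unit and C9 and C1 of the alkyne; at them C3-C1 and N5-C9 form, C3-N8 drops to a single bond and C1-C9 drops to a double bond. At the transition state the labelled atoms bear 0.21 e less charge, signs aside, than at the reactant end of the path. Of every 100 steps computed alike whose labelled atoms bear over 0.10 e less charge, signs aside, at the transition state, acetonitrile in the conductor-like model lowers the barrier in 31, leaves it about the same in 36 and raises it in 33: this step is one of the 36 with about the same barrier; in SMD acetonitrile leaves this step's barrier about the same.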